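The reactant `C=[C:8]1O[CH:3]=[C:5](O)[N:1]1C` is a ring of five atoms as drawn: C8, an oxygen, C3, C5 and N1. C8 carries a methylene group outside the ring. C5 carries a hydroxyl group, and N1 a methyl group. C3 has a single hydrogen and is joined to the ring oxygen on one side and to C5 by a double bond on the other.

What has to change to reach the product `C=[C:8]1O[CH:3]1/[C:5](O)=[N:1]/C`? N1-C8 breaks and C8-C3 forms. The oxygen stays bonded to both carbons, so a ring of three atoms is left, with the methylene group still on C8. C5-C3 drops to a single bond, and N1-C5 rises to a double bond. The hydroxyl and methyl groups now sit on a chain that hangs from C3.

What would one expect from the drawing alone? The forecaster reasoned that C8 moves from N1 to C3 across the three atoms N1, C5 and C3. It thought that C8 could not overlap with both ends at once, so the old bond should stretch before the new one has substance. The forecaster argued that the oxygen and the methylene group would support positive character on C8 as N1 leaves. It judged the small ring of the product to be costly and the reactant to be well conjugated, so the transition state was expected to lie late and the barrier to be large. A single smooth passage over one saddle, with no resting place on the way, was expected.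

Two conventions come next. For energies, unless something else is named, an energy here is an electronic energy at B3LYP-D3(BJ)/def2-SVP in the gas phase, and a barrier is counted from the minimum at the reactant end of the path. For the bonds, by bond order is meant the Wiberg bond order in the IAO basis, by charge the IAO charge.

How high is the climb? The path's own top corresponds to a barrier in electronic energy above the minimum at the reactant end of the path at B3LYP-D3(BJ)/def2-SVP in the gas phase that comes to 75.3 kcal/mol. On the same geometries a second method yields a barrier in electronic energy above the minimum at the reactant end of the path at ωB97M-V/def2-TZVP//B3LYP-D3(BJ)/def2-SVP in the gas phase that comes to 74.6 kcal/mol. On the height, the blind forecast of 50.0 kcal/mol for the barrier in electronic energy above the minimum at the reactant end of the path at B3LYP-D3(BJ)/def2-SVP in the gas phase was 25.3 kcal/mol too low.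

Where do the two bonds around C8 stand at the top? The four reacting atoms C8, C3, C5 and N1 form a ring there, and the thing to look at is C8 between its two partners: at 66% of the stretch of the path in which the bonds change the electronic energy at B3LYP-D3(BJ)/def2-SVP in the gas phase is 75.3 kcal/mol above the minimum at the reactant end of the path, with C8-C3 at 1.79 Å (bond order 0.49), N1-C8 at 2.04 Å (0.36).

Which of the two bonds goes ahead? The blind forecast that N1-C8 would change before C8-C3 along the path holds: along the path C8-C3 lags behind N1-C8.

How is the place of the saddle point to be judged? Concerning its position, the forecast that the transition state would be late does not hold: judged by how far the bond changes have come, the transition state is central.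

Is there any pause on the way? The forecast that the path would run in one stage holds: the path has a single stage.

What remains is the product end of the stretch, where the three-membered ring of C8, the oxygen and C3 is to be inspected along with the gap to N1: at 96% of the stretch of the path in which the bonds change the electronic energy at B3LYP-D3(BJ)/def2-SVP in the gas phase is 56.2 kcal/mol above the minimum at the reactant end of the path, with C8-C3 at 1.54 Å (bond order 0.90), N1-C8 at 2.22 Å (0.09).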